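`CCC1(CC)CC[C:4](=[O+:7][O-:3])CC1`

Which bonds change in the step below, between which atoms, and what margin belongs on a further step of its class? C4 has a ring methylene group on each side and carries O7 by a double bond; O7 bears a formal positive charge, and O3, bonded to O7 alone, bears a formal negative charge. The step is `CCC1(CC)CC[C:4](=[O+:7][O-:3])CC1>>CCC1(CC)CC[C:4]2(CC1)[O:7][O:3]2`. As drawn, from left to right, this step is a closure of a carbonyl oxide to a dioxirane. The reactant `CCC1(CC)CC[C:4](=[O+:7][O-:3])CC1` is built on a six-membered carbocycle. The ring carbon two methylene groups away from C4 along either arm carries two ethyl groups. The product `CCC1(CC)CC[C:4]2(CC1)[O:7][O:3]2` has no formal charges. Its three-membered ring of one carbon and two oxygens shares that carbon with the six-membered carbocycle, as a spiro centre. On the product side the C4-O3 bond is new, and O3 now has two partners, O7 and C4. The C4-O7 bond drops to a single bond. No bond breaks as drawn. C4 ends with four single bonds, two to its ring methylene groups and two to oxygen. A reaction energy is the difference between the reactant and the product, each at its lowest located minimum; one set of geometries, optimised at B3LYP-D3(BJ)/def2-SVP, serves both levels; the comparison is of electronic energies in the gas phase. At M06-2X/def2-TZVP this step's reaction energy is -26.1 kcal/mol; at ωB97M-V/def2-TZVP it is -24.8 kcal/mol, a shift of +1.3 kcal/mol. In this class, with 32 steps counted, the median shift is +1.3 kcal/mol, with eight of ten between +1.0 kcal/mol and +1.4 kcal/mol; this step, not one of those counted, lies inside that span. With a further step of this class in hand, the estimate of the reaction energy at ωB97M-V/def2-TZVP is the value at M06-2X/def2-TZVP plus 1.3 kcal/mol, allowing 0.3 kcal/mol, as far as that span reaches from the median; such a margin covers the move from one level to the other and says nothing of the error left at the second. Worked on this step, -26.1 kcal/mol plus 1.3 kcal/mol makes -24.8 kcal/mol: the value at ωB97M-V/def2-TZVP, to the tenth; if the 1.3 kcal/mol is left out, the gap comes to 1.3 kcal/mol.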